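Which bonds are made and broken in `C[N+:4](=[CH2:6])[N-:2]C(=O)C(F)(F)F.C/[CH:9]=[CH:8]\OC(F)(F)F>>C[N:4]1[CH2:6][C@@H:9](C)[C@@H:8](OC(F)(F)F)[N:2]1C(=O)C(F)(F)F`, and what sits at the reacting atoms? As drawn, from left to right, this step is a 1,3-dipolar cycloaddition of an azomethine imine to an alkene.

Two bonds have to be made, C6-C9 and N2-C8, and the drawing shows none that breaks outright. C6-N4 drops to a single bond, and C9-C8 drops to a single bond. The azomethine imine supplies the chain of atoms C6, N4 and N2. C6 is a methylene end, doubly bonded to N4. N4 bears a methyl group and the formal positive charge, and it is singly bonded to N2. N2 bears the formal negative charge and a trifluoroacetyl group, attached through its carbonyl carbon. The alkene supplies C8 and C9, and each of these two carbons carries one hydrogen. C9 bears a methyl group. C8 bears a trifluoromethoxy group, attached through its oxygen. The double bond is drawn cis, with the methyl group and the trifluoromethoxy group on the same side. In the product, N2, N4, C6, C9 and C8 make up a five-membered ring, and no formal charge remains on either nitrogen. C8 is now bonded to two heteroatoms, N2 and the oxygen of the trifluoromethoxy group, while C9 is bonded to C6, C8, the methyl group and its hydrogen. Both C8 and C9 are drawn as stereocentres, each with a defined configuration.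

All barriers rest on electronic energies from B3LYP-D3(BJ)/def2-SVP; every barrier is taken from the separated molecules; nothing was optimised in a solvent model: the gas-phase geometries are kept, and the energy in such a model is computed on them as they are. The path computed for this step runs through the endo saddle point. This step's barrier stands at 8.3 kcal/mol in the gas phase and at 10.9 kcal/mol in a conductor-like polarizable continuum model of acetonitrile, and the shift is +2.6 kcal/mol. With 221 steps of this class counted, the median shift of the barrier is +3.0 kcal/mol; eight of ten lie between +1.4 kcal/mol and +5.1 kcal/mol; this step belongs to those counted and lies within that span. With a further step of the class in view, the estimate of the barrier in the conductor-like model of acetonitrile is the value in the gas phase plus 3.0 kcal/mol, the margin being 2.1 kcal/mol, the farthest that the span runs from its median; the margin is on the shift alone, not on how true the continuum model is; with 2.1 kcal/mol of margin on 3.0 kcal/mol, eight cases of ten share the sign of the shift, while its size runs from +1.4 kcal/mol to +5.1 kcal/mol. For the step at hand, 8.3 kcal/mol plus 3.0 kcal/mol gives 11.3 kcal/mol; the barrier computed in the conductor-like model of acetonitrile is 10.9 kcal/mol; the gap, 0.4 kcal/mol, lies inside the margin; had nothing been added, 2.6 kcal/mol would lie between the two. This step's gas-phase barrier is better taken from ωB97M-V/def2-TZVP, which on the same geometries gives 15.6 kcal/mol.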